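`[C-:4]#[O+:9].[H]/N=[C:1](/C)[N:2]=[C:3]=[CH2:6]`

Two bonds have to be made here, C4-C1 and C6-C4, and one has to go: C1-N2 breaks. The starting materials are carbon monoxide, `[C-:4]#[O+:9]`, and the imine-bearing partner `[H]/N=[C:1](/C)[N:2]=[C:3]=[CH2:6]`. The product is `[H]/N=[C:1](/C)[C:4](=[O:9])[CH2:6][C:3]#[N:2]`.

Read off the drawings, the job is an insertion. C4, the carbon of carbon monoxide, ends up between C1 and C6 as a ketone carbon, still carrying O9. In the starting material C1 is tied to N2, N2 to C3, and C3 to the methylene carbon C6. In the product C1 has let go of N2, and the N2 and C3 pair is drawn as a cyano group hanging on C6. So a single carbon atom has to pick up two new partners while the nitrogen link on C1 is given up. Five of the six labelled atoms make up a ring at the transition state, and O9 is the one left outside it.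

That leaves some plain questions. How high is the climb? Where on the path does the top lie? And do the bond to be broken and the bonds to be made change as one, or one after the other?

Two conventions are needed for what comes next: the level is B3LYP-D3(BJ)/def2-SVP in the gas phase and the energies are given in electronic energy, unless something else is named; a barrier is counted from the complex of the two partners. Also, bond orders are Wiberg bond orders in the IAO basis.

Start near the reactant end and look at how close C4 stands to its two future neighbours, and at what state the link from C1 to nitrogen is in. In the calculation, 3% into the stretch of the path in which the bonds change, the electronic energy at B3LYP-D3(BJ)/def2-SVP in the gas phase stands at 15.8 kcal/mol above the complex of the two partners; C4-C1 is 2.46 Å long (bond order 0.06), C6-C4 is 2.64 Å long (0.06), C1-N2 is 1.49 Å long (0.94).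

The next thing to ask is where the top of the hill is. On the computed path, the transition state comes at 44% of the stretch of the path in which the bonds change. The climb to that point comes out as a barrier of 47.1 kcal/mol in electronic energy above the complex of the two partners at B3LYP-D3(BJ)/def2-SVP in the gas phase. A second treatment of the same geometries gives a barrier of 54.0 kcal/mol in electronic energy above the complex of the two partners at ωB97M-V/def2-TZVP//B3LYP-D3(BJ)/def2-SVP in the gas phase.

Now go past the top, toward the product end. The same three contacts are worth watching: the two distances around C4 and the gap between C1 and N2. There, 74% into the stretch of the path in which the bonds change, the electronic energy at B3LYP-D3(BJ)/def2-SVP in the gas phase stands at 25.2 kcal/mol above the complex of the two partners; C4-C1 is 1.83 Å long (bond order 0.74), C6-C4 is 1.91 Å long (0.69), C1-N2 is 2.38 Å long (0.06).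

What remains is the question of sequence between breaking and making. How does the old bond to nitrogen stand against the new bond to the methylene carbon? The calculation finds that along the path C6-C4 lags behind C1-N2.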